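Student: How well can one guess the transition state of this allyl cyanate shift from the drawing alone?

Let us follow somebody who tried. The forecaster thought at once of a shift around a closed loop of reacting atoms. The forecaster pictured both partial bonds as long at the saddle point. Before going on with that reasoning, look at what the drawing itself says. The reactant is `N#CC/[CH:5]=[CH:4]/[CH2:6][O:8][C:1]#[N:3]` and the product is `N#CC[C@@H:5]([CH:4]=[CH2:6])[N:3]=[C:1]=[O:8]`. The reacting atoms N3, C1, O8, C6, C4 and C5 make up a ring of six atoms at the transition state. N3-C5 forms and O8-C6 breaks. C4-C5 drops to a single bond, C1-N3 drops from a triple to a double bond, and C6-C4 and O8-C1 rise to double bonds. C5 carries a cyanomethyl group, and the other carbons of the allyl part carry only hydrogen.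

Now the rest of the reasoning. The forecaster judged the isocyanate to be considerably more stable than the cyanate. It reasoned that a shift with such a driving force should have its saddle point early on the path, looking like the cyanate. From this it expected the breaking carbon-oxygen bond to be only somewhat stretched and the forming nitrogen-carbon bond to be still long. The forecaster thought the cyanomethyl group would matter little for the barrier, since it should act only as a weak inductive acceptor. The forecaster argued that the carbon-oxygen bond should be weak and the product very favourable, so that the climb should be easy enough for ambient temperature. On that argument it guessed its value for the barrier.

Turn to the geometry of the optimised saddle point, beginning with the bond that breaks. In the cyanate the calculation has O8-C6 measuring 1.47 Å at the reactant end of the path. At the top of the path one finds O8-C6 measuring 2.01 Å at the transition state. On this stretch, the forecast of 1.95 Å for O8-C6 came out 0.06 Å too short, which counts as a hit.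

The other partial bond is the new one to nitrogen. The saddle point shows N3-C5 measuring 2.41 Å. For that distance, the forecast of 2.25 Å for N3-C5 came out 0.16 Å too short. In the isocyanate the finished bond appears with N3-C5 measuring 1.45 Å at the product end of the path.

Lengths tell only part of how far the bonds have come, and bond orders tell the rest. A word on terms: by bond order is meant the Wiberg bond order in the IAO basis, by charge the IAO charge, at B3LYP-D3(BJ)/def2-SVP. Counted that way, O8-C6 has covered 58% of the way to its product bond order at the transition state, while N3-C5 has covered 18% of the way to its product bond order. Furthermore, on average the two forming and breaking bonds stand at 38% of their change in bond order. Where the saddle point lies on the path is then the question: the blind forecast that the transition state would be early holds: this is an early transition state.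

What remains is the height of the climb. To fix the convention, what follows is electronic energy at B3LYP-D3(BJ)/def2-TZVP on geometries from B3LYP-D3(BJ)/def2-SVP in the gas phase wherever nothing else is named, with each barrier counted from the minimum at the reactant end of the path. The two ends of the path are separated by a reaction energy of -28.5 kcal/mol in electronic energy between the minima at the two ends of the path at B3LYP-D3(BJ)/def2-TZVP//B3LYP-D3(BJ)/def2-SVP in the gas phase. Between them the computed path has a barrier in electronic energy above the minimum at the reactant end of the path at B3LYP-D3(BJ)/def2-TZVP//B3LYP-D3(BJ)/def2-SVP in the gas phase that comes to 12.0 kcal/mol. The blind forecast of 24.0 kcal/mol for the barrier in electronic energy above the minimum at the reactant end of the path at B3LYP-D3(BJ)/def2-TZVP//B3LYP-D3(BJ)/def2-SVP in the gas phase came out 12.0 kcal/mol too high.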